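Start with what sits on the reacting atoms in `COC(=O)[CH:4]=[N+:8]=[N-:6].C[C:9]1=[C:1](C)C(=O)OC1=O>>COC(=O)[C@H:4]1[N:8]=[N:6][C@@:1]2(C)C(=O)OC(=O)[C@@:9]12C`. One molecule on the left is methyl diazoacetate, `COC(=O)[CH:4]=[N+:8]=[N-:6]`. Its reacting chain runs C4, N8, N6: C4 carries one hydrogen and a methyl ester group, N8 bears the formal positive charge, and N6, at the end of the chain, bears the formal negative charge. The other molecule is dimethylmaleic anhydride, `C[C:9]1=[C:1](C)C(=O)OC1=O`, a ring of five atoms made up of C9, C1, two carbonyl carbons and one oxygen. C9 and C1 are joined by the ring's double bond, and each of them carries one methyl group and one carbonyl carbon of the anhydride.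

As drawn, from left to right, this step is a 1,3-dipolar cycloaddition of a diazo compound to an alkene.

C4-C9 forms and N6-C1 forms: these are the two new bonds, and they join the two ends of the diazo chain to the two alkene carbons. C4-N8 drops to a single bond, and C9-C1 drops to a single bond. The two nitrogens are drawn doubly bonded on both sides of the arrow. At the saddle point the reacting atoms form a ring of five atoms, and a carbonyl group is s-trans to the reacting double bond beside it.

The product, `COC(=O)[C@H:4]1[N:8]=[N:6][C@@:1]2(C)C(=O)OC(=O)[C@@:9]12C`, has a new five-membered ring of C4, N8, N6, C1 and C9, fused to the anhydride ring at C9-C1, and it carries no formal charges. C4 now bears its hydrogen, its ester group, N8 and C9. C1 and C9 each keep their methyl group and carbonyl carbon, and C1 now bears N6 while C9 bears C4.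

The geometries come from B3LYP-D3(BJ)/def2-SVP; the barriers, electronic energies in the gas phase, count from the separated molecules. 24.2 kcal/mol at B3LYP/def2-SVP, 12.7 kcal/mol at B3LYP-D3(BJ)/def2-SVP: this step's barrier moves by -11.5 kcal/mol between the two. In its class, 633 steps computed alike, the same change comes to -8.4 kcal/mol in the median and to between -10.2 kcal/mol and -6.8 kcal/mol in eight of ten: this step lies under the lower end of that span. A next step of this class computed alike: its barrier at B3LYP/def2-SVP plus the class's median, give or take 1.8 kcal/mol, is what to expect at B3LYP-D3(BJ)/def2-SVP: it held in eight of ten or more of these steps. Tried on this step: 15.8 kcal/mol expected, 12.7 kcal/mol found at B3LYP-D3(BJ)/def2-SVP: off by 3.1 kcal/mol, outside the allowance.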